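`C[N:5](C)[C:3][CH2:6]C(F)(F)F`

A: The dimethylamino group sits on C3 through N5, and C3 has two bonds as drawn, one to N5 and one to C6. Next door, C6 carries the trifluoromethyl group and two hydrogens, one of them H6.

B: Write the step out in full, then.

A: Drawn with its labels, the step runs `C[N:5](C)[C:3][CH2:6]C(F)(F)F>>C[N:5](C)/[CH:3]=[CH:6]/C(F)(F)F`.

B: Which bonds change in that drawing?

A: The H6-C3 bond forms, the H6-C6 bond breaks, and C6-C3 rises to a double bond. The trifluoromethyl group stays on C6, and N5 stays on C3. As drawn, from left to right, this step is a 1,2-shift of hydrogen in a singlet carbene.

B: How high is the saddle point, and how much does the figure depend on the kind of energy quoted?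

A: The convention comes with the answer: unless something else is named, an energy here is an electronic energy at ωB97M-V/def2-TZVP on geometries from B3LYP-D3(BJ)/def2-SVP in the gas phase, and a barrier is counted from the reactant at its lowest located minimum. On that basis the calculation arrives at a barrier of 34.5 kcal/mol in electronic energy above the reactant at its lowest located minimum at ωB97M-V/def2-TZVP//B3LYP-D3(BJ)/def2-SVP in the gas phase.

B: And with zero-point energy?

A: That count comes to a barrier of 32.0 kcal/mol in electronic energy with zero-point energy above the reactant at its lowest located minimum at ωB97M-V/def2-TZVP//B3LYP-D3(BJ)/def2-SVP in the gas phase.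

B: Enthalpy?

A: Here the step has a barrier of 31.7 kcal/mol in enthalpy above the reactant at its lowest located minimum at ωB97M-V/def2-TZVP//B3LYP-D3(BJ)/def2-SVP in the gas phase.

B: What comes after that?

A: Next comes a barrier of 32.8 kcal/mol in free energy (harmonic, 1 atm) above the reactant at its lowest located minimum at ωB97M-V/def2-TZVP//B3LYP-D3(BJ)/def2-SVP in the gas phase.

B: What happens once the low modes get their own treatment?

A: The step then shows a barrier of 32.2 kcal/mol in free energy (low modes after Grimme, 1 atm) above the reactant at its lowest located minimum at ωB97M-V/def2-TZVP//B3LYP-D3(BJ)/def2-SVP in the gas phase.

B: And the standard state?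

A: For a dissolved species, the standard state of a free energy is the reference concentration at which that species is taken. With that reference, the harmonic count gives a barrier of 32.8 kcal/mol in free energy (harmonic, 1 M) above the reactant at its lowest located minimum at ωB97M-V/def2-TZVP//B3LYP-D3(BJ)/def2-SVP in the gas phase. Its partner is a barrier of 32.2 kcal/mol in free energy (low modes after Grimme, 1 M) above the reactant at its lowest located minimum at ωB97M-V/def2-TZVP//B3LYP-D3(BJ)/def2-SVP in the gas phase.

B: From where else can the count start?

A: The end of the path offers a starting point of its own, and from it the calculation has a barrier of 34.5 kcal/mol in electronic energy above the minimum at the reactant end of the path at ωB97M-V/def2-TZVP//B3LYP-D3(BJ)/def2-SVP in the gas phase.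

B: Where does the step lead, and how far below the carbene does it end?

A: One figure is a reaction energy in electronic energy between the minima at the two ends of the path at B3LYP-D3(BJ)/def2-SVP in the gas phase that comes to -36.7 kcal/mol. The other is a reaction energy in electronic energy between the minima at the two ends of the path at ωB97M-V/def2-TZVP//B3LYP-D3(BJ)/def2-SVP in the gas phase that comes to -32.4 kcal/mol.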